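`C/[N+:5]([O-:7])=[CH:1]/c1ccc(Cl)cc1.C[C:9]#[CH:2]`

Bonds that have to be made: C1-C9 forms and O7-C2 forms. Those are the only two bonds that are new as drawn, and nothing breaks outright. The partners are `C/[N+:5]([O-:7])=[CH:1]/c1ccc(Cl)cc1` and `C[C:9]#[CH:2]`, and the ring they make is `C[N:5]1[O:7][CH:2]=[C:9](C)[C@H:1]1c1ccc(Cl)cc1`.

Reading the labels. C1 is the carbon that carries the chlorophenyl ring and is double-bonded to N5. N5 has a methyl group and a formal positive charge, and O7 on it has the formal negative charge. In the alkyne, C9 is the carbon with the methyl group and C2 is the terminal one with a hydrogen. So the methyl-bearing alkyne carbon goes onto C1, and the terminal carbon goes onto O7. In the product C1-N5 drops to a single bond. C9-C2, drawn triple in the alkyne, is drawn double in the product. C1 ends up as a stereocentre with four different neighbours. At the saddle point the reacting atoms C1, N5, O7, C2 and C9 form a ring of five atoms.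

All structures, the saddle point and the minima on both sides, were optimised at B3LYP-D3(BJ)/def2-SVP in the gas phase. Every other level below is a single point on those same structures.

Questions for myself. How much does the barrier move when I swap the level and leave the geometries alone? Which way does each swap go? Does the reaction energy move as well?

Convention for these notes: energies are given in electronic energy at B3LYP-D3(BJ)/def2-SVP in the gas phase, unless something else is named, and a barrier is counted from the separated molecules.

Shifts come before the absolute numbers, one level after another. Keeping the basis set, going from B3LYP-D3(BJ)/def2-SVP to M06-2X/def2-SVP//B3LYP-D3(BJ)/def2-SVP, in electronic energy in the gas phase, raises the barrier, counted from the separated molecules, by 2.0 kcal/mol. For the same functional name with the other basis set, going from B3LYP-D3(BJ)/def2-SVP to M06-2X/def2-TZVP//B3LYP-D3(BJ)/def2-SVP, in electronic energy in the gas phase, raises the barrier, counted from the separated molecules, by 6.1 kcal/mol. For the remaining level, going from B3LYP-D3(BJ)/def2-SVP to ωB97X-D/def2-SVP//B3LYP-D3(BJ)/def2-SVP, in electronic energy in the gas phase, raises the barrier, counted from the separated molecules, by 2.2 kcal/mol.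

Now the barriers themselves, same order. The calculation gives that on the geometries optimised at B3LYP-D3(BJ)/def2-SVP, the saddle point's and those of the minima on both sides, the barrier in electronic energy above the separated molecules in the gas phase comes to 13.4 kcal/mol at B3LYP-D3(BJ)/def2-SVP, 15.4 kcal/mol at M06-2X/def2-SVP, 19.5 kcal/mol at M06-2X/def2-TZVP and 15.6 kcal/mol at ωB97X-D/def2-SVP.

Reaction energies, kept apart from the barriers. At the geometry's own level the calculation gives a reaction energy of -42.5 kcal/mol in electronic energy between the separate, relaxed molecules of the two sides at B3LYP-D3(BJ)/def2-SVP in the gas phase. Next in the order it gives a reaction energy of -47.4 kcal/mol in electronic energy between the separate, relaxed molecules of the two sides at M06-2X/def2-SVP//B3LYP-D3(BJ)/def2-SVP in the gas phase. Then comes a reaction energy of -41.3 kcal/mol in electronic energy between the separate, relaxed molecules of the two sides at M06-2X/def2-TZVP//B3LYP-D3(BJ)/def2-SVP in the gas phase. The remaining entry from the calculation is a reaction energy of -49.1 kcal/mol in electronic energy between the separate, relaxed molecules of the two sides at ωB97X-D/def2-SVP//B3LYP-D3(BJ)/def2-SVP in the gas phase.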